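What does this diazo compound do to this imine, and how high is the barrier of the step?

Start with the groups drawn at the reacting atoms in `C[CH:9]=[N+:8]=[N-:6].C/[CH:1]=[N:5]/c1ccc(F)cc1>>C[C@H:9]1[N:8]=[N:6][N:5](c2ccc(F)cc2)[C@@H:1]1C`. The step drawn here, read from left to right, is a 1,3-dipolar cycloaddition of a diazo compound to an imine.

Take the diazo compound on the left. Its three-atom chain runs C9, N8, N6, with a double bond drawn between each neighbouring pair. C9 is the carbon end of that chain, and it bears one methyl group and one hydrogen. N8, in the middle, carries the formal positive charge. N6, at the open end, carries the formal negative charge and has nothing else attached.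

Now the imine. Its carbon, C1, also bears one methyl group and one hydrogen, and a double bond joins C1 to N5. N5 bears the aryl group: a benzene ring attached directly to the nitrogen, with a fluorine on the ring carbon para to N5.

Next, the bonds. The two ends of the chain meet the two ends of the imine double bond. C9 joins C1, and the C9-C1 bond forms. N6 joins N5, and the N6-N5 bond forms. C9-N8 drops to a single bond, and C1-N5 drops to a single bond.

What is new in the product is a five-membered ring of C9, N8, N6, N5 and C1, with a double bond drawn between N8 and N6 and no formal charges left. C9 and C1 are each drawn with a defined configuration, and each now bears its methyl group and hydrogen between two ring bonds. N5 now bears the aryl group and two ring bonds, all single.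

Barriers from the separated molecules, in electronic energy, in the gas phase, on geometries optimised at B3LYP-D3(BJ)/def2-SVP. This step's barrier is 11.9 kcal/mol at B3LYP-D3(BJ)/def2-SVP and 14.4 kcal/mol at B3LYP-D3(BJ)/def2-TZVP: it moves by +2.5 kcal/mol. In its class, 46 steps computed alike, the same change comes to +3.2 kcal/mol in the median and to between +2.3 kcal/mol and +4.9 kcal/mol in eight of ten: this step lies inside that span. The barrier at B3LYP-D3(BJ)/def2-SVP with the class's median added came within 1.7 kcal/mol of the barrier at B3LYP-D3(BJ)/def2-TZVP in eight of ten or more of these steps: allow for as much on a next step of the class. On this step itself 11.9 kcal/mol with the median added gives 15.1 kcal/mol, 0.7 kcal/mol from the 14.4 kcal/mol at B3LYP-D3(BJ)/def2-TZVP: within that allowance; with nothing added the two barriers lie 2.5 kcal/mol apart; this step is itself among the 46 steps counted.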